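In `C[S:6]C.N#Cc1cccc([C:4](=[O:2])[O:9][OH:1])c1>>C[S:6](C)=[O:1].N#Cc1cccc([C:4]([OH:2])=[O:9])c1` the bonds to be made are S6-O1 and H1-O2, and the bonds to be broken are O1-H1 and O1-O9. As drawn, from left to right, this step is an oxidation of a sulfide or thiophene at sulfur by a peracid.

What is each molecule? `C[S:6]C` is dimethyl sulfide: S6 stands between two methyl groups, held by two single bonds, and it is uncharged as drawn. `N#Cc1cccc(C(=O)OO)c1` is a peracid built on a benzene ring. The six-membered ring carries two substituents meta to each other, a cyano group and the peracid group.

What sits at the reacting atoms of the peracid? C4 is joined to the ring, carries O2 by a double bond and carries O9 by a single bond. O9 links C4 to O1, and O1 bears H1, so the chain from the ring runs through C4, O9 and O1 and ends at H1. The cyano group and the ring take part in none of the bond changes, and neither do the two methyl groups on S6.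

Where does each atom go? O1 is parted from O9 and from H1 and ends on S6. H1 passes from O1 to O2, within the same acid group. O9-C4 rises to a double bond, and C4-O2 drops to a single bond.

What is new in the products? `C[S:6](C)=[O:1]` is dimethyl sulfoxide, where S6 now bears O1 by a double bond as drawn. `N#Cc1cccc([C:4](=[O:9])[OH:2])c1` is the carboxylic acid, with O9 as its carbonyl oxygen and O2 as its hydroxyl oxygen.

Gas phase, electronic energies, barriers from the complex of the two partners; the geometries come from B3LYP-D3(BJ)/def2-SVP. Counted from the separated molecules this step's barrier at B3LYP-D3(BJ)/def2-SVP is 1.5 kcal/mol: the two first bind to a complex 9.6 kcal/mol below them, and it is from that complex that the climb to the saddle point starts; so the barriers here count from it. The depth of the complex is no sharp number here: in a double-zeta basis close partners borrow each other's basis functions, and that lowers both the complex and the transition state by a few kcal/mol against the separated molecules.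

+6.0 kcal/mol: by so much this step's barrier moves from B3LYP-D3(BJ)/def2-SVP, 11.1 kcal/mol, to ωB97M-V/def2-TZVP, 17.1 kcal/mol. For that change the class's median is +6.7 kcal/mol over 75 steps computed alike; eight of ten lie between +6.0 kcal/mol and +8.0 kcal/mol; this step lies at the lower edge of that span. Add the class's median to a barrier at B3LYP-D3(BJ)/def2-SVP: in eight of ten or more of these steps the sum lay within 1.3 kcal/mol of the barrier at ωB97M-V/def2-TZVP; on a next step of the class allow for as much. For this step too the sum came within the allowance: 17.8 kcal/mol, 0.7 kcal/mol from its barrier at ωB97M-V/def2-TZVP; taken as it is, the barrier at B3LYP-D3(BJ)/def2-SVP misses that at ωB97M-V/def2-TZVP by 6.0 kcal/mol; this step is one of the 75 steps counted.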